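The nitrile oxide `CC[C:4]#[N+:3][O-:5]` carries an ethyl group on C4, with N3 bearing the formal positive charge and O5 the negative one. The alkene `[CH2:2]=[C:8](CO)C(=O)OC` has a plain methylene end, C2, while C8 holds both the methyl ester group and the hydroxymethyl group. In the product `CC[C:4]1=[N:3][O:5][CH2:2][C@:8]1(CO)C(=O)OC` two new bonds are drawn: C4-C8 forms and O5-C2 forms, so a ring closes. C8 ends up with four carbon neighbours.

The forecaster reasoned that C2 would normally pair with C4 and that this orientation is the less natural one. It expected the approach of C4 with its ethyl group to the substituted C8 to cost something extra, and it expected poorer electronic matching as well. The forecaster thought the linear dipole would need only slight bending, so it expected the climb to stay moderate. For the reaction energy the forecaster argued that trading two pi bonds for two sigma bonds should release a great deal of energy, and it expected the quaternary carbon to take a bit of that away.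

A word on conventions: what follows is electronic energy at ωB97M-V/def2-TZVP on geometries from B3LYP-D3(BJ)/def2-SVP in the gas phase wherever nothing else is named, with each barrier counted from the separated molecules. For this saddle point, with the ester carbonyl group s-trans to the reacting double bond, the calculation finds a barrier of 9.0 kcal/mol in electronic energy above the separated molecules at ωB97M-V/def2-TZVP//B3LYP-D3(BJ)/def2-SVP in the gas phase. On the height of the climb, the blind forecast of 14.0 kcal/mol for the barrier in electronic energy above the separated molecules at ωB97M-V/def2-TZVP//B3LYP-D3(BJ)/def2-SVP in the gas phase came out 5.0 kcal/mol too high. The product side comes out with a reaction energy of -47.0 kcal/mol in electronic energy between the separate, relaxed molecules of the two sides at ωB97M-V/def2-TZVP//B3LYP-D3(BJ)/def2-SVP in the gas phase. The blind forecast of -43.0 kcal/mol for the reaction energy in electronic energy between the separate, relaxed molecules of the two sides at ωB97M-V/def2-TZVP//B3LYP-D3(BJ)/def2-SVP in the gas phase came out 4.0 kcal/mol too high.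

That same saddle point can be quoted in other kinds of energy. Zero-point energy is the vibrational energy that a molecule keeps even in its lowest state. Adding it gives a barrier of 10.1 kcal/mol in electronic energy with zero-point energy above the separated molecules at ωB97M-V/def2-TZVP//B3LYP-D3(BJ)/def2-SVP in the gas phase. The next kind is enthalpy, where going from electronic energy to enthalpy at B3LYP-D3(BJ)/def2-SVP in the gas phase moves the barrier, counted from the separated molecules, by 0.5 kcal/mol, which counts as about the same. Free energy is the following stage: going from electronic energy to free energy (harmonic, 1 atm) at B3LYP-D3(BJ)/def2-SVP in the gas phase raises the barrier, counted from the separated molecules, by 14.6 kcal/mol. With the other treatment of the low modes and the other standard state, the result is a barrier of 22.1 kcal/mol in free energy (low modes after Grimme, 1 M) above the separated molecules at ωB97M-V/def2-TZVP//B3LYP-D3(BJ)/def2-SVP in the gas phase.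

What remains is the starting point of the count. The two partners can form a complex, and from there the computed value is a barrier of 16.6 kcal/mol in electronic energy above the complex of the two partners at ωB97M-V/def2-TZVP//B3LYP-D3(BJ)/def2-SVP in the gas phase.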